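How high is the barrier for this step? Turn to the drawing and read what sits on the metal.

`[RhH:3]<-1(<-[CH:5](=[CH2:1]1)C[C@H]1N=C(C=C(C1)C)N)(<-[C-]#[O+])(<-[C-:4]#[O+])<-[P](C(C)(C)C)(C(C)(C)C)C(C)(C)C>>[Rh:3](<-[P](C(C)(C)C)(C(C)(C)C)C(C)(C)C)(<-[C-:4]#[O+])([C@H:5]([CH3:1])C[C@H]1N=C(C=C(C)C1)N)<-[C-]#[O+]`

In kind, the step is an insertion of an alkene into a rhodium-hydrogen bond that gives the branched alkyl. In the drawing C1-H3 forms while Rh3-H3 and Rh3-C1 break. At the start Rh3 carries tri-tert-butylphosphine and two carbon monoxide ligands, and the same metal carries H3 and holds the alkene C5-C1 side-on. From C5 a methylene link runs to a six-membered ring that holds a nitrogen, an amino group and a methyl group. Coordinates and energies were computed with a neural network potential named OrbMol v2.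

A forecast came first, from someone who had seen the structures, the kind of step and a remark on the starting form, and no number. The forecaster pictured a crowded hydride and reasoned that the alkene had to turn until C1 came into line with the Rh3-H3 bond, which added to the climb. Hydride migration to a bound alkene seemed easy, as H3 moved with little reorganisation, and the carbon monoxide ligands helped by pulling electron density from the metal. The huge phosphine already strained the start, yet the branched route put the substituted C5 beside the tert-butyl groups at some cost, while the remote ring counted only as a moderately large substituent. For the finish, the forecaster weighed the new sigma bonds and relieved crowding against a lost coordination site and a strained secondary alkyl, and judged the step mildly downhill. The saddle was pictured as early, with H3 still near the metal, Rh3-H3 stretched only a little and C1-H3 still long.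

Now walk along the calculated path. At the start the alkene lies across the line from Rh3 to H3, so its turn is part of the climb. Rh3-H3 is 1.54 Å at the outset and 1.62 Å at the top; for Rh3-H3 at the transition state the forecast stood at 1.65 Å, 0.03 Å too long. C1-H3 runs from 1.49 Å at the top to 1.09 Å at the finish; for C1-H3 at the transition state the guess was 1.75 Å, 0.26 Å too long. At the top Rh3-C1 reads 2.27 Å, and Rh3-C5 is 2.24 Å at the top. At the outset C5-C1 is 1.39 Å, at the top 1.42 Å, at the finish 1.53 Å. Rh3-C4 goes from 1.92 Å at the outset to 1.97 Å at the top, and at the top the angle C5-Rh3-H3 comes to 73°.

Now for the energies. OrbMol v2 imitates ωB97M-V/def2-TZVPD, and a small network trained at this level on similar steps corrected its electronic energies. Note too that zero-point energy is missing from the electronic energies, while a hydrogen moves in this step. Numbers mean gas-phase electronic energy, counted from the starting form. The answer to your question is a barrier that comes to 16.4 kcal/mol. One initial conformer underlies the barrier. Forms with the ligands rearranged were not computed. The forecast of 12.0 kcal/mol for the barrier lay 4.4 kcal/mol too low. The step ends 2.5 kcal/mol above its start; for the end minus the start the forecast stood at -4.0 kcal/mol, 6.5 kcal/mol too low.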